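The bonds to be made in `CC(=O)[C:6]#[N+:4][O-:1].CC(C)N(C)[C:5]#[N:9]>>CC(=O)[c:6]1[n:4][o:1][c:5](N(C)C(C)C)[n:9]1` are C6-N9 and O1-C5, and no bond has to be broken outright. The step drawn here, read from left to right, is a 1,3-dipolar cycloaddition of a nitrile oxide to a nitrile. The left side holds two molecules. In the nitrile oxide `CC(=O)[C:6]#[N+:4][O-:1]`, C6 is triple-bonded to N4, N4 is singly bonded to O1, and an acetyl group sits on C6 through its carbonyl carbon. N4 carries the formal positive charge and O1, bonded to nothing else, the formal negative charge. In the nitrile `CC(C)N(C)[C:5]#[N:9]`, C5 is triple-bonded to N9, which has no other neighbour, and C5 also bears an amino nitrogen with one methyl group and one isopropyl group. The right side holds one molecule, `CC(=O)[c:6]1[n:4][o:1][c:5](N(C)C(C)C)[n:9]1`, with no formal charges. In it O1 is attached to C5, the carbon bearing the amino nitrogen, and the acetyl-bearing C6 is attached to N9. The five-membered ring runs from C6 to N4, O1, C5 and N9, and N9 closes back onto C6. What C6-N4 and N9-C5 give up is multiple bonding: each is triple on the left and is drawn as a double bond in the ring. The geometries come from B3LYP-D3(BJ)/def2-SVP and stay the same at both levels; reaction energies are differences between the separate, relaxed molecules of the two sides; electronic energies in the gas phase are used throughout. This step's reaction energy is -62.8 kcal/mol at B3LYP-D3(BJ)/def2-SVP and -67.9 kcal/mol at ωB97M-V/def2-TZVP, a shift of -5.1 kcal/mol. In this class, with 66 steps counted, the same change of level shifts the reaction energy by -4.7 kcal/mol in the median, by -5.3 kcal/mol to -3.6 kcal/mol in eight of ten; this step is among those counted and lies inside that span. For a further step of this class, take 4.7 kcal/mol off the value at B3LYP-D3(BJ)/def2-SVP, and the result estimates its reaction energy at ωB97M-V/def2-TZVP, allowing 1.1 kcal/mol (how far the span above reaches from its median); what the margin covers is the shift's spread among the counted steps, not the error of either level. On this step: -62.8 kcal/mol less 4.7 kcal/mol gives -67.5 kcal/mol; at ωB97M-V/def2-TZVP the calculation gives -67.9 kcal/mol; 0.4 kcal/mol apart, inside the margin.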